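Two molecules meet here. The azide `COC(=O)C[N:3]=[N+:8]=[N-:2]` carries a methylene group with an ester on N3, has N8 in the middle of its chain and leaves N2 open at the terminus. The alkene `CO/[CH:4]=[CH:7]/C` joins C4 and C7 by a double bond, with a methoxy group on C4 and a methyl group on C7.

Either carbon can pair with either end of the azide chain, and this gives the fork. On the path named methoxy-bearing carbon at terminal nitrogen, drawn as `COC(=O)C[N:3]=[N+:8]=[N-:2].CO/[CH:4]=[CH:7]/C>>COC(=O)C[N:3]1[N:8]=[N:2][C@H:4](OC)[C@H:7]1C`, N2-C4 forms and N3-C7 forms. On the path named methoxy-bearing carbon at substituted nitrogen, drawn as `COC(=O)C[N:3]=[N+:8]=[N-:2].CO/[CH:4]=[CH:7]/C>>COC(=O)C[N:3]1[N:8]=[N:2][C@H:7](C)[C@H:4]1OC`, N3-C4 forms and N2-C7 forms. The same atoms take part in both. Each product holds a ring of five atoms: N3, N8, N2 and the two former alkene carbons. On both paths C4-C7 drops to a single bond, and N3-N8 drops to a single bond. The two products differ in one thing alone, which ring nitrogen sits next to the carbon with the methoxy group.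

What is open, then? How far has each path come at its transition state, how high is each barrier, and what separates the two structures?

Take the transition states in turn, with one convention for the bonds and atoms: by bond order is meant the Wiberg bond order in the IAO basis, by charge the IAO charge, at B3LYP-D3(BJ)/def2-SVP. At each transition state the reacting atoms form a ring of five atoms. Where along the path does that structure stand? Here the transition state is early in both paths.

On the path to the terminal nitrogen, on average the two forming bonds stand at 34% of their change in bond order at the transition state of the methoxy-bearing carbon at terminal nitrogen path. Do the two new bonds keep pace? In this structure, at the transition state of the methoxy-bearing carbon at terminal nitrogen path, N2-C4 and N3-C7 are about equally far along.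

Now the rival structure, where the pairing is swapped. Here on average the two forming bonds stand at 33% of their change in bond order at the transition state of the methoxy-bearing carbon at substituted nitrogen path. The same question about its two new bonds has this answer: N2-C7 is further along than N3-C4 at the transition state of the methoxy-bearing carbon at substituted nitrogen path.

Next come the heights. Unless the sentence names something else, read every energy as electronic energy at ωB97M-V/def2-TZVP on geometries from B3LYP-D3(BJ)/def2-SVP in the gas phase and every barrier as measured from the separated molecules. For the two transition states, from the methoxy-bearing carbon at terminal nitrogen path to the methoxy-bearing carbon at substituted nitrogen path the barrier in electronic energy above the separated molecules at ωB97M-V/def2-TZVP//B3LYP-D3(BJ)/def2-SVP in the gas phase goes down by 4.9 kcal/mol, from 23.4 kcal/mol to 18.5 kcal/mol. The methoxy-bearing carbon at substituted nitrogen path is favoured over the methoxy-bearing carbon at terminal nitrogen path, of the paths computed.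

What about the two rings themselves? The reaction energy in electronic energy between the separate, relaxed molecules of the two sides at ωB97M-V/def2-TZVP//B3LYP-D3(BJ)/def2-SVP in the gas phase on the methoxy-bearing carbon at substituted nitrogen path, -34.8 kcal/mol, is lower than that on the methoxy-bearing carbon at terminal nitrogen path, -32.5 kcal/mol. And with the method that supplied the geometries? The barrier in electronic energy above the separated molecules at B3LYP-D3(BJ)/def2-SVP in the gas phase on the methoxy-bearing carbon at substituted nitrogen path, 11.3 kcal/mol, is lower than that on the methoxy-bearing carbon at terminal nitrogen path, 16.3 kcal/mol.

What separates the two transition states? The balance between the new bonds is one matter: the synchronicity at the transition state of the methoxy-bearing carbon at substituted nitrogen path, 0.77, is smaller than that at the transition state of the methoxy-bearing carbon at terminal nitrogen path, 0.98. The alkene carbons are another. The path to the terminal nitrogen has C4 with a charge of 0.05 e at the transition state of the methoxy-bearing carbon at terminal nitrogen path and C7 with a charge of -0.11 e. The rival path has C4 with a charge of 0.11 e at the transition state of the methoxy-bearing carbon at substituted nitrogen path and C7 with a charge of -0.18 e.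

The substituted nitrogen itself remains. The charge on N3 at the transition state of the methoxy-bearing carbon at substituted nitrogen path, -0.26 e, is more negative than that at the transition state of the methoxy-bearing carbon at terminal nitrogen path, -0.21 e.

Does the charge on N3 at the transition state go along with the barrier in this pair?

In this pair the lower barrier in electronic energy above the separated molecules at ωB97M-V/def2-TZVP//B3LYP-D3(BJ)/def2-SVP in the gas phase goes with the more negative charge on N3 at the transition state.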